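`COC[C:7]1=[CH:8][C@@H:9]2CC[C@H:6]1[C:3]2=[O:1]`

C9-C3 and C6-C3 have to break, and four further bonds change their order, in the reaction as drawn: `COC[C:7]1=[CH:8][C@@H:9]2CC[C@H:6]1[C:3]2=[O:1]>>COC[C:7]1=[CH:6]CC[CH:9]=[CH:8]1.[C-:3]#[O+:1]`. The step drawn here, read from left to right, is a cheletropic loss of carbon monoxide from a cyclic ketone to a diene.

The reactant is a bicyclic ketone with seven ring atoms. C6 and C9 are its two bridgeheads and its two stereocentres, and each bears one hydrogen. Three bridges link them: the carbonyl carbon C3 alone, with its double bond to O1; the pair C7 and C8, joined by a double bond; and two methylene groups. Seen without C3, the skeleton is a six-membered ring of C6, C7, C8, C9 and the two methylene carbons, and C3 spans C6 and C9 across that ring. C7 carries the methoxymethyl group and is bonded to C6. C8 carries one hydrogen and is bonded to C9. The two ends of the carbon-carbon double bond therefore differ, and so do the two bridgeheads. C3 bears no hydrogen; its only neighbours are C6, C9 and O1. Between atoms that start unbonded, no bond forms.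

In the drawn diene the six-membered ring remains, now with two double bonds and no stereocentre: C7-C6 rises to a double bond, C9-C8 rises to a double bond, and C8-C7 drops to a single bond. The methoxymethyl group stays on C7. C3 leaves with O1 as carbon monoxide, drawn with a triple bond between them, a formal negative charge on C3 and a formal positive charge on O1.

Counted from the reactant at its lowest located minimum: electronic energies, gas phase, geometries from B3LYP-D3(BJ)/def2-SVP throughout. 34.7 kcal/mol at B3LYP/def2-SVP, 32.7 kcal/mol at B3LYP-D3(BJ)/def2-SVP: this step's barrier moves by -2.0 kcal/mol between the two. In its class, 378 steps computed alike, the same change comes to -1.1 kcal/mol in the median and to between -1.8 kcal/mol and -0.6 kcal/mol in eight of ten: this step lies under the lower end of that span. What to allow for on a next step of this class computed alike: 0.7 kcal/mol around the barrier at B3LYP/def2-SVP with the class's median added, as in eight of ten or more of these steps. Tried on this step: 33.6 kcal/mol expected, 32.7 kcal/mol found at B3LYP-D3(BJ)/def2-SVP: off by 0.9 kcal/mol, outside the allowance.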